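`O=C(C(F)(F)F)[C:6]#[N+:8][S-:4].CC(C)(C)[C:2]#[CH:5]`

Bonds to make: C6-C5 and S4-C2. Bonds to break outright: none, as `O=C(C(F)(F)F)[C:6]#[N+:8][S-:4].CC(C)(C)[C:2]#[CH:5]>>CC(C)(C)[c:2]1[s:4][n:8][c:6](C(=O)C(F)(F)F)[cH:5]1` draws it. The step drawn here, read from left to right, is a 1,3-dipolar cycloaddition of a nitrile sulfide to an alkyne.

Now each partner, atom by atom. The nitrile sulfide is `O=C(C(F)(F)F)[C:6]#[N+:8][S-:4]`. Its reacting chain runs C6, N8, S4. C6 is the carbon end, N8 sits in the middle with a formal plus charge, and S4 is the terminal atom with a formal minus charge. C6-N8 is drawn as a triple bond. N8 and S4 carry no substituents at all. C6 carries a carbonyl carbon, and that carbonyl carbon in turn carries the trifluoromethyl group, which puts the three fluorines on the second carbon out from C6.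

The alkyne is `CC(C)(C)[C:2]#[CH:5]`. Its two reacting atoms are C2 and C5, and C5-C2 is the triple bond. C2 carries the tert-butyl group, whose central carbon holds three methyl groups. C5 carries one hydrogen and nothing else. So the two ends of this alkyne look quite different as drawn, and the same goes for the two ends of the chain in the other partner.

Note the pairing, since it is easy to mix up when rereading. C6, the end with the carbonyl group, bonds to C5, the end with the hydrogen. S4, the bare end, bonds to C2, the end with the tert-butyl group.

The product is `CC(C)(C)[c:2]1[cH:5][c:6](C(=O)C(F)(F)F)[n:8][s:4]1`, a five-membered ring with sulfur and nitrogen bonded to each other. Going round it with labels: C2, S4, N8, C6, C5, then back to C2. The tert-butyl group stays on C2, now the ring carbon bonded to sulfur. The carbonyl group with its trifluoromethyl group stays on C6, now the ring carbon bonded to nitrogen, and both groups stand outside the ring. The hydrogen stays on C5. C6-N8 and C5-C2, each drawn triple on the left, are drawn as ring bonds on the right. The formal charges on N8 and S4 are gone in the product as drawn.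

A bond's progress is the share made of its change in Wiberg bond order from end to end of the path; the energies, electronic, in the gas phase, at B3LYP-D3(BJ)/def2-SVP, count from the complex of the two partners. 6.2 kcal/mol up to the saddle point, -81.2 kcal/mol from end to end of the path. The saddle point in numbers: C6-C5 2.13 Å (bond order 0.28) and S4-C2 3.48 Å (bond order 0.12). On the mean the two forming bonds have come 16% of their way at the saddle point; the 205 steps of its class computed alike show a median of 18%, eight of ten between 16% and 20%: this step lies at the lower edge of that span, within a point of its end. Cut in two at their median reaction energy, -75.4 kcal/mol, these steps part so: the more downhill half has its saddle points at a median of 17%, the other half at 19%: in this class the bonds have come less far at the saddle points of the more downhill steps; this step is of the more downhill half. Taken class by class, 87 classes computed alike: the classes' saddle points lie at a median of 27% in the third with the most downhill median reaction energies (-107.9 kcal/mol to -31.5 kcal/mol), 39% in the middle third, 51% in the third at the uphill end (-9.5 kcal/mol to +39.7 kcal/mol); this step's class, at -75.4 kcal/mol, belongs to the first third; for related steps textbooks know this direction, the more downhill the earlier the saddle point, as the Hammond postulate. In this step's class the bonds have come within 2 points of the class's median in eight of ten or more of the steps: so much to allow for on a next step of the class; less far the more downhill that next step is. With the geometries unchanged, a better level, ωB97M-V/def2-TZVP, gives this step a reaction energy of -92.1 kcal/mol. At ωB97M-V/def2-TZVP the median reaction energy for this step's class would be about -83 kcal/mol in place of -75.4 kcal/mol.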